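Which bonds have to be made and broken in `C[N:10](C[CH:1](C)[OH:9])[CH:4]=[O:3]>>C[N:10](C[C:1](C)=[O:9])[CH2:4][OH:3]`? You have to make C4-H1 and O3-H9, and you have to break C1-H1 and O9-H9. The steps of one class all share one pattern of changing bonds between the same elements; in this step a carbon-hydrogen bond forms, a hydrogen-oxygen bond forms, a carbon-hydrogen bond breaks, a hydrogen-oxygen bond breaks, a carbon-oxygen single bond becomes a double bond and a carbon-oxygen double bond becomes a single bond; the members are steps that start from one molecule, taken from two public data sets and computed anew. Membership goes by the changing bonds and by which of them share an atom, not by what else the molecule bears; the largest member has 10 non-hydrogen atoms.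

What are you looking at? The reactant `C[CH:1]([OH:9])C[N:10](C)[CH:4]=[O:3]` is a single molecule with two functional ends, joined through a methylene carbon on N10. One end is a secondary alcohol: C1 bears a methyl group, the methylene carbon, H1 and the oxygen O9, and O9 bears H9. The other end is a formamide: C4 bears one hydrogen of its own, is double-bonded to O3 and single-bonded to N10, and N10 also carries a methyl group. Where do the two reacting hydrogens travel? H1 passes from carbon C1 to carbon C4, and H9 passes from oxygen O9 to oxygen O3, both within the one molecule. What happens to the two carbon-oxygen bonds? C1-O9 rises to a double bond and C4-O3 drops to a single bond. At the saddle point, six of the seven named atoms form a ring, and the other labelled atom lies outside it. What is new in the product `C[C:1](=[O:9])C[N:10](C)[CH2:4][OH:3]`? C1 is now a ketone carbon, and C4 is a carbon bearing two hydrogens, the hydroxyl group of O3 and N10.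

Barriers from the minimum at the reactant end of the path, in electronic energy, in the gas phase, on geometries optimised at B3LYP-D3(BJ)/def2-SVP. Between B3LYP-D3(BJ)/def2-SVP and ωB97M-V/def2-TZVP this step's barrier moves by +2.3 kcal/mol: from 58.4 kcal/mol to 60.7 kcal/mol. In its class, 80 steps computed alike, the same change comes to +3.2 kcal/mol in the median and to between +1.9 kcal/mol and +5.4 kcal/mol in eight of ten: this step lies inside that span. For a next step of this class computed alike: add the class's median to the barrier at B3LYP-D3(BJ)/def2-SVP and allow for 2.2 kcal/mol: in eight of ten or more of these steps the sum lay that near the barrier at ωB97M-V/def2-TZVP. 2.3 kcal/mol is this step's miss with nothing added, 0.9 kcal/mol its miss with the median added (58.4 kcal/mol gives 61.6 kcal/mol, against 60.7 kcal/mol at ωB97M-V/def2-TZVP); the second is within the allowance. This step belongs to the 80 steps counted.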